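An acetyl group and a methyl group sit on the nitrogen of the reactant, and a methyl group and a hydroxyl group sit on the outer carbon of its double bond: `C[C:2](=O)[N:6](C)/[CH:4]=[C:3](\C)O>>C[C:2](=O)[C@H:4]1[C@:3](C)(O)[N:6]1C`.

The steps classed with this one are steps that start from one molecule, taken from two public data sets and computed anew; they share one pattern of bonds with it: a carbon-carbon bond forms, a carbon-nitrogen bond forms, a carbon-nitrogen bond breaks and a carbon-carbon double bond becomes a single bond. The class takes in which changing bonds share an atom and leaves out all else in a structure; in size the members go up to 10 non-hydrogen atoms.

What is the reactant? It is an open chain with no ring, an amide and an enol in one molecule. N6 is the amide nitrogen, bonded to the carbonyl carbon C2 and to C4. C4 bears one hydrogen and is joined by the double bond to C3, the carbon that carries the hydroxyl group.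

Which bonds change? N6-C2 breaks, so the acetyl group leaves the nitrogen. C2-C4 forms, so the same group is now attached through C2 to carbon. N6-C3 forms, and C3-C4 drops to a single bond. Two bonds form and one breaks. N6 has three bonds to carbon on either side of the arrow, with C3 in place of C2.

What is new in the product? It has a three-membered ring of N6, C3 and C4, an aziridine. C4 now bears the acetyl group beside its hydrogen, and C3 is a ring carbon that bears both the methyl group and the hydroxyl group.

Both barriers are electronic energies in the gas phase, counted from the minimum at the reactant end of the path, on geometries from B3LYP-D3(BJ)/def2-SVP. This step's barrier is 81.5 kcal/mol at B3LYP-D3(BJ)/def2-SVP and 76.9 kcal/mol at ωB97M-V/def2-TZVP: it moves by -4.6 kcal/mol. Over 182 steps of the class, computed alike, that change has a median of -1.7 kcal/mol; its middle eight tenths run from -3.8 kcal/mol to +2.4 kcal/mol: this step lies under the lower end of that span. Here the allowance outweighs the class's median move, -1.7 kcal/mol; the barrier at ωB97M-V/def2-TZVP of a next step computed alike is estimated by its barrier at B3LYP-D3(BJ)/def2-SVP with the class's median added, give or take 4.1 kcal/mol: eight of ten or more of the counted steps lay inside. With nothing added this step's barriers at B3LYP-D3(BJ)/def2-SVP and at ωB97M-V/def2-TZVP lie 4.6 kcal/mol apart; with the median added the sum reads 79.8 kcal/mol and misses by 2.9 kcal/mol: within the allowance; the allowance is the greater distance from the median to an end of the span, so a step past the end nearer the median may still lie within it. The 182 steps counted include this step.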